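I start with what is drawn. One partner is `C[NH:1][C:5]#N`. Its nitrogen N1 carries a methyl group, a hydrogen and the cyano carbon C5. The other partner is `C[O:3][CH3:8]`. Its oxygen O3 sits between two methyl groups, and one of these is C8. The products are `C[NH:1][CH3:8]` and `C[O:3][C:5]#N`. So the two partners swap groups. The methyl carbon C8 goes to N1. The cyano carbon C5 goes to O3.

I list the bonds. C8-N1 forms. O3-C5 forms. C8-O3 breaks. N1-C5 breaks. The four reacting atoms close a ring of four atoms at the transition state. Neither partner bears a formal charge.

What would one expect from this alone? The forecaster reasoned that the methyl transfer is the hard part. It reasoned that the lone pair on N1 is drawn into the cyano group, and that the ether oxygen should be a poor leaving partner for a methyl group. The forecaster expected the cyano shift to come afterwards, as a relaxation once the nitrogen had been methylated and the oxygen had taken on negative character. The path should therefore run in two stages through one transition state. Within the methyl hop, the forecaster expected the new bond to nitrogen to change before the old bond to oxygen. The forecaster judged the products to be worse off than the reactants, so the transition state should sit late. The barrier was guessed from a neutral methyl substitution with poor partners.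

Now I walk the path. I fix my conventions at the outset: energies are given in electronic energy at B3LYP-D3(BJ)/def2-SVP in the gas phase, unless something else is named, and a barrier is counted from the complex of the two partners. One more: by bond order is meant the Wiberg bond order in the IAO basis.

I want a point close to the top, where I can look at all four bonds at once. I watch the methyl carbon between its two neighbours, and I check what the cyano carbon is doing. In the calculation, 25% into the stretch of the path in which the bonds change, the electronic energy at B3LYP-D3(BJ)/def2-SVP in the gas phase stands at 91.7 kcal/mol above the complex of the two partners; C8-N1 is 2.13 Å long (bond order 0.32), O3-C5 is 2.05 Å long (0.19), C8-O3 is 2.07 Å long (0.52), N1-C5 is 1.38 Å long (1.06).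

Where is the top itself? The computed path says that the transition state comes at 28% of the stretch of the path in which the bonds change. On the position, the blind forecast that the transition state would be late does not hold: judged by how far the bond changes have come, the transition state is early.

How high is it? The climb comes out as a 92.8 kcal/mol barrier in electronic energy above the complex of the two partners at B3LYP-D3(BJ)/def2-SVP in the gas phase. Beside it stands a 96.8 kcal/mol barrier in electronic energy above the complex of the two partners at ωB97M-V/def2-TZVP//B3LYP-D3(BJ)/def2-SVP in the gas phase. The blind forecast of 55.0 kcal/mol for the barrier in electronic energy above the complex of the two partners at B3LYP-D3(BJ)/def2-SVP in the gas phase came out 37.8 kcal/mol too low.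

Next I ask about the sequence of the bond changes. I pair the methyl side with the cyano side. The calculation finds that along the path C8-O3 changes before O3-C5. Likewise, along the path C8-N1 changes before N1-C5. Within the methyl hop itself, the blind forecast that C8-N1 would change before C8-O3 along the path has the numbers leaning against it: the bond orders close to the top put C8-O3 ahead, though the lead is not large enough on every measure for a firm call.

Does the path pause anywhere between the two hops? As to its shape, the forecast that the path would run in two stages does not hold: the path has a single stage.

I finish at the product end. There I look at the cyano carbon, its old bond to nitrogen and its new bond to oxygen, and at how much distance now separates the methyl carbon from the oxygen. At the close, 100% into the stretch of the path in which the bonds change, the electronic energy at B3LYP-D3(BJ)/def2-SVP in the gas phase stands at 18.4 kcal/mol above the complex of the two partners; C8-N1 is 1.44 Å long (bond order 1.03), O3-C5 is 1.31 Å long (1.10), C8-O3 is 2.87 Å long (0.00), N1-C5 is 2.21 Å long (0.14).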